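`Cl[C:9]([CH:1]=[C:6]=[O:10])=[O:2].C[C:3](CCC#N)=[O:7]`

In both reactions the ketone `C[C:3](CCC#N)=[O:7]` is the same, and the same atoms react: its carbonyl oxygen O7 bonds to the ketene carbon C6, and its carbonyl carbon C3 bonds to the acyl oxygen O2. The chloro reaction as drawn is `Cl[C:9]([CH:1]=[C:6]=[O:10])=[O:2].C[C:3](CCC#N)=[O:7]>>C[C@:3]1(CCC#N)[O:2][C:9](Cl)=[CH:1][C:6](=[O:10])[O:7]1`. Two bonds form, O2-C3 and C6-O7, and a ring closes through O2, C9, C1, C6, O7 and C3. In the drawn product, C9-C1 rises to a double bond, while O2-C9, C1-C6 and C3-O7 each drop to a single bond. One group differs between the two reactions, the one on C9: a chlorine atom in the chloro member, `Cl[C:9]([CH:1]=[C:6]=[O:10])=[O:2]`, and a trifluoromethyl group in the trifluoromethyl member, `FC(F)(F)[C:9]([CH:1]=[C:6]=[O:10])=[O:2]`. C9 gains no new bond to another atom, yet its bonds to O2 and C1 both change in order. O2, which gains a bond, is attached directly to C9, and C6 lies two bonds from C9, through C1.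

What does this exchange do to the barrier? Does O2-C3 respond, or C6-O7, or both? What follows is electronic energy at ωB97M-V/def2-TZVP on geometries from B3LYP-D3(BJ)/def2-SVP in the gas phase wherever nothing else is named, with each barrier counted from the separated molecules. Across the pair, from the trifluoromethyl member to the chloro member the barrier in electronic energy above the separated molecules at ωB97M-V/def2-TZVP//B3LYP-D3(BJ)/def2-SVP in the gas phase goes up by 3.8 kcal/mol, from 0.8 kcal/mol to 4.6 kcal/mol.

The two transition states come next. For the progress of each bond, by bond order is meant the Wiberg bond order in the IAO basis, at B3LYP-D3(BJ)/def2-SVP. In the calculation, the transition state is early in both members. Attention goes to O2-C3, the new bond at the atom attached to C9. The two members are about the same in the O2-C3 distance and the share of its change in bond order that O2-C3 has made, all at the transition state. The other new bond is the one at the ketene carbon. Here C6-O7 at the transition state of the chloro member, 1.76 Å, is shorter than that bond at the transition state of the trifluoromethyl member, 1.94 Å. In terms of bond order, the share of its change in bond order that C6-O7 has made at the transition state of the chloro member, 46%, is larger than that at the transition state of the trifluoromethyl member, 30%. Within the chloro member, O2-C3 at the transition state of the chloro member, 2.25 Å, is longer than C6-O7, 1.76 Å, and at the transition state of the chloro member, C6-O7 is further along than O2-C3. Within the trifluoromethyl member, O2-C3 at the transition state of the trifluoromethyl member, 2.28 Å, is longer than C6-O7, 1.94 Å.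

A second view of the barriers comes from the calculation that supplied the geometries, where the barrier in electronic energy above the separated molecules at B3LYP-D3(BJ)/def2-SVP in the gas phase for the chloro member, -0.4 kcal/mol, is higher than that for the trifluoromethyl member, -5.4 kcal/mol. At the end of the step stands the closed ring, and there the reaction energy in electronic energy between the separate, relaxed molecules of the two sides at ωB97M-V/def2-TZVP//B3LYP-D3(BJ)/def2-SVP in the gas phase for the chloro member, -19.0 kcal/mol, is higher than that for the trifluoromethyl member, -28.1 kcal/mol.

Does the barrier go along with the C6-O7 distance at the transition state?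

In this pair the lower barrier in electronic energy above the separated molecules at ωB97M-V/def2-TZVP//B3LYP-D3(BJ)/def2-SVP in the gas phase goes with the longer C6-O7 distance at the transition state.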